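I read the groups off the drawing first: `COC[N:4]=[N+:3]=[N-:8].C[C:6](CO)=[CH2:2]>>COC[N:4]1[N:3]=[N:8][C@@:6](C)(CO)[CH2:2]1`. N4 carries a methoxymethyl group. N3 is the middle nitrogen and N8 the terminal one, with nothing on it. C6 carries a methyl group and a hydroxymethyl group. C2 is a methylene end with two hydrogens. Two bonds form: N4-C2 and N8-C6. C2-C6 and N3-N4 each drop to a single bond. The product holds a five-membered ring. As drawn, from left to right, this step is a 1,3-dipolar cycloaddition of an azide to an alkene.

How high should the climb be? The forecaster reasoned that neither group on C6 would polarise the alkene strongly. It expected some cost from bonding to C6 as that carbon becomes fully substituted. It expected a further cost from bending the azide and twisting the alkene. The barrier should lie somewhat above that of the simplest azide and ethylene case.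

Now I need a number. I fix the ground first: here the level is ωB97M-V/def2-TZVP//B3LYP-D3(BJ)/def2-SVP in the gas phase, energies are told in electronic energy and a barrier is measured from the separated molecules, save where something else is named. The calculation gives a barrier that comes to 20.0 kcal/mol above the separated molecules, in electronic energy at ωB97M-V/def2-TZVP//B3LYP-D3(BJ)/def2-SVP in the gas phase. The blind forecast of 23.0 kcal/mol for the barrier in electronic energy above the separated molecules at ωB97M-V/def2-TZVP//B3LYP-D3(BJ)/def2-SVP in the gas phase came out 3.0 kcal/mol too high.

Next I change the kind of energy and keep the zero. Zero-point energy comes first, and with it I have a barrier that comes to 21.3 kcal/mol above the separated molecules, in electronic energy with zero-point energy at ωB97M-V/def2-TZVP//B3LYP-D3(BJ)/def2-SVP in the gas phase. Enthalpy brings a barrier that comes to 20.6 kcal/mol above the separated molecules, in enthalpy at ωB97M-V/def2-TZVP//B3LYP-D3(BJ)/def2-SVP in the gas phase.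

The free energy of activation is the gap in Gibbs free energy between the transition state and its starting point. I start that kind with a barrier that comes to 34.4 kcal/mol above the separated molecules, in free energy (harmonic, 1 atm) at ωB97M-V/def2-TZVP//B3LYP-D3(BJ)/def2-SVP in the gas phase. Then I treat the low modes, and I have a barrier that comes to 34.9 kcal/mol above the separated molecules, in free energy (low modes after Grimme, 1 atm) at ωB97M-V/def2-TZVP//B3LYP-D3(BJ)/def2-SVP in the gas phase. The standard state is my remaining choice. With it I write down a barrier that comes to 32.5 kcal/mol above the separated molecules, in free energy (harmonic, 1 M) at ωB97M-V/def2-TZVP//B3LYP-D3(BJ)/def2-SVP in the gas phase. The low-mode treatment on that standard state stands at a barrier that comes to 33.0 kcal/mol above the separated molecules, in free energy (low modes after Grimme, 1 M) at ωB97M-V/def2-TZVP//B3LYP-D3(BJ)/def2-SVP in the gas phase.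

Now the zero itself. The two partners can meet in a complex, and I count from there. In the calculation this start yields a barrier that comes to 24.7 kcal/mol above the complex of the two partners, in electronic energy at ωB97M-V/def2-TZVP//B3LYP-D3(BJ)/def2-SVP in the gas phase. For the same start I also note a barrier that comes to 28.3 kcal/mol above the complex of the two partners, in free energy (harmonic, 1 atm) at ωB97M-V/def2-TZVP//B3LYP-D3(BJ)/def2-SVP in the gas phase. Treating the low modes, I have a barrier that comes to 26.8 kcal/mol above the complex of the two partners, in free energy (low modes after Grimme, 1 atm) at ωB97M-V/def2-TZVP//B3LYP-D3(BJ)/def2-SVP in the gas phase.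

How far down should the step go? The forecaster reasoned that trading two pi bonds for two sigma bonds would be strongly favourable in electronic energy. It expected the new ring and the substituted C6 to temper that slightly. The reaction should be clearly downhill, a little less so than for an unsubstituted alkene.

Where does the step lead? I get a -22.8 kcal/mol reaction energy between the minima at the two ends of the path, in electronic energy at B3LYP-D3(BJ)/def2-SVP in the gas phase. I find a -27.2 kcal/mol reaction energy between the minima at the two ends of the path, in electronic energy at ωB97M-V/def2-TZVP//B3LYP-D3(BJ)/def2-SVP in the gas phase. I note a -36.4 kcal/mol reaction energy between the separate, relaxed molecules of the two sides, in electronic energy at ωB97M-V/def2-TZVP//B3LYP-D3(BJ)/def2-SVP in the gas phase. The blind forecast of -28.0 kcal/mol for the reaction energy in electronic energy between the separate, relaxed molecules of the two sides at ωB97M-V/def2-TZVP//B3LYP-D3(BJ)/def2-SVP in the gas phase came out 8.4 kcal/mol too high.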